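Let us walk this one through, and we start at the reactant end of the path, with every bond still as drawn. You have `C=C[N@+:6]1(C)[CH-:4][C@@H:9]1C(=O)O` in front of you. What do you see? A ring of three atoms: the nitrogen N6 and the carbons C4 and C9. N6 carries a formal positive charge, and besides its two ring bonds it holds a methyl group and a vinyl group. C4 carries a formal negative charge and one hydrogen. C9 carries one hydrogen and the carboxylic acid group.

Now look at where we are going: `C=C[N:6](C)/[CH:4]=[CH:9]/C(=O)O`. The ring is gone. N6 is a neutral amine nitrogen, still bonded to C4, to its methyl group and to its vinyl group. Between C4 and C9 there is now a double bond, and the acid group stands at the C9 end of it. The formal charges have vanished.

Which bonds have to change for that? N6-C9 breaks; that opens the ring. C4-C9 rises to a double bond. Nothing new forms between atoms that were apart, and the reacting atoms are just those of the small ring itself.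

That leaves you with questions that the drawing alone cannot settle. How long is N6-C9 at the top of the climb, and what remains of its bond order there? Where on the path does the transition state lie? How high is the barrier? And where do energy and bond stand near the end of the stretch?

To answer them we need two conventions. On energies, energies are given in electronic energy at B3LYP-D3(BJ)/def2-SVP in the gas phase, unless something else is named, and a barrier is counted from the minimum at the reactant end of the path. On the bonding, charges are IAO charges and bond orders are Wiberg bond orders in the IAO basis.

Keep your eye on the one bond that opens the ring and move along until the energy reaches its top. The calculation finds that at 42% of the stretch of the path in which the bonds change the electronic energy at B3LYP-D3(BJ)/def2-SVP in the gas phase is 9.9 kcal/mol above the minimum at the reactant end of the path, with N6-C9 at 1.77 Å (bond order 0.58). Is that point the saddle itself? Yes: the transition state lies at 42% of the stretch of the path in which the bonds change. And how does that place rank? Here judged by how far the bond changes have come, the transition state is early.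

So what does the ring opening cost? The path itself shows a 9.9 kcal/mol barrier in electronic energy above the minimum at the reactant end of the path at B3LYP-D3(BJ)/def2-SVP in the gas phase. On the same geometries the second method yields a 14.3 kcal/mol barrier in electronic energy above the minimum at the reactant end of the path at ωB97M-V/def2-TZVP//B3LYP-D3(BJ)/def2-SVP in the gas phase.

Is there anything hidden on the way, a second hump or a resting place? In the computed profile the path has a single stage.

Now go past the top and keep watching the same pair of atoms, N6 and C9, as the chain of the product takes its place. Ask yourself what distance separates them close to the end of the stretch, what bond order is left, and on which side of the starting minimum the energy stands. You find that at 92% of the stretch of the path in which the bonds change the electronic energy at B3LYP-D3(BJ)/def2-SVP in the gas phase is 3.1 kcal/mol below the minimum at the reactant end of the path, with N6-C9 at 2.01 Å (bond order 0.17).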